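Question: for `CC(=O)[C:9](C)=[N+:6]=[N-:5].N#CC[N:2]=[CH2:1]>>CC(=O)[C@@:9]1(C)[N:6]=[N:5][N:2](CC#N)[CH2:1]1`, which bonds have to be made and broken, and how high is the barrier of this step?

The step drawn here, read from left to right, is a 1,3-dipolar cycloaddition of a diazo compound to an imine.

C9-C1 and N5-N2 have to be made: two new single bonds, each joining one molecule to the other. No bond has to be broken outright. C9-N6 drops to a single bond, and C1-N2 drops to a single bond. N6 and N5 are joined by a double bond as drawn on both sides of the arrow.

The diazo compound is `CC(=O)[C:9](C)=[N+:6]=[N-:5]`. Its C9 carries a methyl group, an acetyl group and the chain of N6 and N5, and it bears no hydrogen. N6 bears the formal positive charge; N5, at the end of the chain, bears the formal negative charge. The imine is `N#CC[N:2]=[CH2:1]`. C1 is its methylene end, with two hydrogens, and N2 carries the cyanomethyl group. The acetyl group and the cyano group stand outside the list of bonds that change, and both appear in the product as they are drawn in the reactants. Each molecule brings two atoms to the new bonds: C9 and N5 from the diazo compound, C1 and N2 from the imine. C9 pairs with C1, and N5 pairs with N2. At the saddle point the reacting atoms C9, N6, N5, N2 and C1 form a ring of five atoms, and the carbonyl of the acetyl group is s-trans to the reacting C9-N6 double bond.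

The product `CC(=O)[C@@:9]1(C)[N:6]=[N:5][N:2](CC#N)[CH2:1]1` is a neutral triazoline, a ring of five atoms closed by the new bonds C9-C1 and N5-N2. C9 is now a stereocentre, drawn as one configuration, bearing the acetyl group, the methyl group, N6 and C1. C1 is a ring methylene, and N2 is a ring nitrogen that keeps the cyanomethyl group.

Counted from the separated molecules; in this class two molecules meet at the saddle point; all at B3LYP-D3(BJ)/def2-SVP, geometries and harmonic frequencies too, as ideal gases at 298.15 K and 1 atm each. The Gibbs free energy of activation is the electronic barrier plus the changes in zero-point energy and thermal enthalpy, plus the entropy term, which is minus the temperature times the change in entropy. In electronic energy 13.6 kcal/mol, in free energy 29.1 kcal/mol: this reaction's correction comes to +15.5 kcal/mol. Two molecules become one unit at the saddle point, so free motion turns into vibration: the entropy term alone comes to +14.8 kcal/mol. 54 reactions counted for the class: a median correction of +14.7 kcal/mol, four in five between +13.8 kcal/mol and +15.8 kcal/mol; here it lies inside that range. Among these reactions a correction of +14.7 kcal/mol brought the electronic barrier to the one in free energy, within a margin of 1.1 kcal/mol, in at least four cases in five. Here: 13.6 kcal/mol plus 14.7 kcal/mol makes 28.3 kcal/mol, against 29.1 kcal/mol computed: 0.8 kcal/mol apart, inside the margin.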